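Take the drawing first: `CC[C:9]#[N+:4][N-:5]C.COC[C:3](C)=[CH2:2]>>CC[C:9]1=[N:4][N:5](C)[C@:3](C)(COC)[CH2:2]1`. On the left you have a three-atom chain, C9, N4 and N5, with an ethyl group on C9 and a methyl group on N5. Beside it stands the alkene, whose C2 is a bare methylene end. C3 carries a methyl group and, in this drawing, a methoxymethyl group. Now swap that one group: the alkene becomes `[CH2:2]=[C:3](C)C(C)=O`, where C3 carries an acetyl group. Everything else stays as drawn. Where does the change sit? Right on a reacting atom: C3 is one of the two alkene carbons that gain a new bond. Two bonds form, C9-C2 and N5-C3, C2-C3 drops to a single bond, C9-N4 drops from a triple to a double bond, and a ring of five atoms closes.

What would you make of this from the structures alone? The forecaster reasoned that the acetyl group would be conjugated with the double bond and would lower its accepting orbital. It argued that the dipole should react by donating into that orbital. It pictured the methoxymethyl group as cut off from the double bond by a saturated carbon. The forecaster judged that the dipole would then have to distort further before bonding. The forecaster expected the acetyl member to have the lower barrier and guessed a size for the gap.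

The level is ωB97M-V/def2-TZVP//B3LYP-D3(BJ)/def2-SVP in the gas phase, the energies are given in electronic energy and a barrier is counted from the separated molecules, unless something else is named. The blind forecast that the acetyl member would have the lower barrier holds: the barrier in electronic energy above the separated molecules at ωB97M-V/def2-TZVP//B3LYP-D3(BJ)/def2-SVP in the gas phase for the acetyl member, 0.3 kcal/mol, is lower than that for the methoxymethyl member, 5.5 kcal/mol. On the size of the gap, the blind forecast of 4.0 kcal/mol for the gap by which the acetyl member would lie below the other, both barriers taken in electronic energy above the separated molecules at ωB97M-V/def2-TZVP//B3LYP-D3(BJ)/def2-SVP in the gas phase, came out 1.2 kcal/mol too small, which counts as a hit. Read across the pair, the barrier in electronic energy above the separated molecules at ωB97M-V/def2-TZVP//B3LYP-D3(BJ)/def2-SVP in the gas phase of the methoxymethyl member lies 5.2 kcal/mol above that of the acetyl member.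

Next, open up each transition state and look for yourself. Which bond do you ask about? The varied group stands on C3. The bond to check is the one that C3 is making, N5-C3. N5-C3 at the transition state of the acetyl member, 2.59 Å, is longer than that bond at the transition state of the methoxymethyl member, 2.50 Å.

You need one definition at this point: the bond orders are of Wiberg's kind, in the IAO basis, at B3LYP-D3(BJ)/def2-SVP. Now cross to the other new bond, C9-C2, and to the bond-order share of both forming bonds. The two members are about the same in the C9-C2 distance and the mean share of their change in bond order that the two forming bonds have made, all at the transition state.

How evenly do the two bonds change on the way to the saddle point? You can put one figure on that for each member. The synchronicity at the transition state of the methoxymethyl member, 0.87, is larger than that at the transition state of the acetyl member, 0.70. And where along the path does the saddle point stand? The transition state is early in both members.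

Where does the step end? Both products carry the varied group on C3, now a ring carbon bonded to N5. The reaction energy in electronic energy between the separate, relaxed molecules of the two sides at ωB97M-V/def2-TZVP//B3LYP-D3(BJ)/def2-SVP in the gas phase for the methoxymethyl member, -70.5 kcal/mol, is lower than that for the acetyl member, -69.4 kcal/mol. Look once again at the barriers, this time by the method used for the geometries. The barrier in electronic energy above the separated molecules at B3LYP-D3(BJ)/def2-SVP in the gas phase for the methoxymethyl member, 1.6 kcal/mol, is higher than that for the acetyl member, -4.4 kcal/mol.

And the N5-C3 distance at the transition state: does it go along with the barrier in this pair?

In this pair the lower barrier in electronic energy above the separated molecules at ωB97M-V/def2-TZVP//B3LYP-D3(BJ)/def2-SVP in the gas phase goes with the longer N5-C3 distance at the transition state.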